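How high is the barrier of this rearrangement, and how far have the bonds come at the top of it?

Let us start with what the forecaster had in hand. It could see the two structures, the bonds that change, the level and the medium, and it could see none of the numbers of the calculation. You have the same drawing in front of you: `C/[CH:7]=[CH:4]/[CH2:1][O:5]/[CH:8]=[CH:3]/c1cccc(C#N)c1>>C[C@H:7]([CH:4]=[CH2:1])[C@@H:3](c1cccc(C#N)c1)[CH:8]=[O:5]`. The step drawn here, read from left to right, is a Claisen-type [3,3]-sigmatropic rearrangement of an allyl vinyl or allyl aryl ether, sulfide or amine.

Read the drawing from the left. C7 carries the methyl group and is double-bonded to C4. C4 is joined to C1, C1 to O5, and O5 to C8. C8 is double-bonded to C3, and C3 carries the aryl ring with its cyano group. On the right, C3 and C7 are joined, and O5 is the oxygen of an aldehyde on C8. So the carbon-oxygen bond O5-C1 breaks and C3-C7 forms. C8-O5 and C1-C4 each rise to a double bond, while C3-C8 and C4-C7 each drop to a single bond. The reacting atoms C1, O5, C8, C3, C7 and C4 form a ring of six atoms, and the path in question runs through a boat, with those atoms lying roughly as in the boat form of cyclohexane.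

From here on, think like the forecaster. The forecaster reasoned that the boat would align the orbitals poorly and would cost extra energy over the unsubstituted parent in its best arrangement. The aryl ring on C3 should stabilise radical-like character as the old bond weakens, and that stabilisation would pay back part of the penalty. The forecaster concluded that the barrier would land somewhat above that of the parent. The forecaster reasoned that the same stabilisation would pull the transition state toward a dissociative geometry, and that O5-C1 would stretch beyond a normal single bond while C3-C7 would remain long. The forecaster concluded that the transition state would be central, balanced between reactant and product.

Now to the calculation, one item at a time. The saddle point it locates has a single imaginary frequency of 305i cm-1, and the path has a single stage.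

Your first question was the height. Here the level is ωB97M-V/def2-TZVP//B3LYP-D3(BJ)/def2-SVP in the gas phase, energies are told in electronic energy with zero-point energy and a barrier is measured from the minimum at the reactant end of the path, save where something else is named. The climb comes out as a barrier that comes to 31.9 kcal/mol above the minimum at the reactant end of the path, in electronic energy with zero-point energy at ωB97M-V/def2-TZVP//B3LYP-D3(BJ)/def2-SVP in the gas phase. The blind forecast of 31.0 kcal/mol for the barrier in electronic energy with zero-point energy above the minimum at the reactant end of the path at ωB97M-V/def2-TZVP//B3LYP-D3(BJ)/def2-SVP in the gas phase was 0.9 kcal/mol too low, which counts as a hit. Beyond the top, the step as a whole carries a -12.4 kcal/mol reaction energy between the minima at the two ends of the path, in electronic energy with zero-point energy at ωB97M-V/def2-TZVP//B3LYP-D3(BJ)/def2-SVP in the gas phase.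

Your second question needs the geometry. For the breaking bond the calculation has O5-C1 measuring 1.43 Å at the reactant end of the path, then O5-C1 measuring 2.09 Å at the transition state. The forecast of 1.95 Å for O5-C1 was 0.14 Å too short, which counts as a hit. For scale on the other side of the ring, the finished bond has C3-C7 measuring 1.56 Å at the product end of the path, and the bond in the making has C3-C7 measuring 2.51 Å at the transition state. The forecast of 2.35 Å for C3-C7 was 0.16 Å too short.

Lengths are one measure, and bond orders are another: the charges are IAO charges and the bond orders are of Wiberg's kind, in the IAO basis, at B3LYP-D3(BJ)/def2-SVP. The forming and breaking bonds show a C3-C7 bond order of 0.24 at the transition state and an O5-C1 bond order of 0.30. The two bonds on their way to double bonds show a C8-O5 bond order of 1.50 and a C1-C4 bond order of 1.47. The two on their way to single bonds show a C3-C8 bond order of 1.40 and a C4-C7 bond order of 1.48.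

The two atoms of the breaking bond deserve a look as well. The oxygen has O5 with a charge of -0.31 e at the reactant end of the path, then O5 with a charge of -0.43 e at the transition state. The carbon it parts from has C1 with a charge of -0.04 e at the reactant end of the path, then C1 with a charge of -0.14 e at the transition state.

The motion over the top has its own measure: of the stretching of the two forming and breaking bonds in the imaginary mode, O5-C1 makes up 66%. At the transition state, C3-C7 is less advanced than O5-C1, and along the path O5-C1 changes before C3-C7. In numbers, O5-C1 stands at 68% of its change in bond order at the transition state, and C3-C7 stands at 25% of its change in bond order. The two forming and breaking bonds have made 46% of their change in bond order on average. On the transition state as a whole, the blind forecast that the transition state would be central holds: this is a central transition state.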